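`CC(C)[C:5](C)=[C:3]=O.COC[CH:1]=[O:9]>>COC[C@@H:1]1[C@@:5](C)(C(C)C)[C:3](=O)[O:9]1`

`CO[C:5](C)=[C:3]=O.COC[CH:1]=[O:9]>>COC[C@@H:1]1[C@@:5](C)(OC)[C:3](=O)[O:9]1`

As drawn, from left to right, either reaction is a [2+2] cycloaddition of a ketene with a carbonyl compound to a beta-lactone.

One group is exchanged between the two structures: on C5 of the ketene, the isopropyl member carries an isopropyl group, bound through its central carbon, and the methoxy member carries a methoxy group, bound through its oxygen. This group stands directly on a reacting atom: C5 gains a new bond in the reaction. Everything else is common to both members. Each ketene also has a methyl group on C5, and C5 is double-bonded to C3, which is double-bonded to the ketene oxygen. The partner in both members is an aldehyde with a methoxymethyl group on its carbonyl carbon C1, whose double bond runs to O9. Two bonds form in both reactions: C5-C1 and C3-O9. C5-C3 drops to a single bond, and C1-O9 drops to a single bond; the drawing shows no bond that breaks. Each product is a beta-lactone, a four-membered ring of three carbons and one oxygen. Its ring atoms run C1, C5, C3, O9 and back to C1, with the former ketene oxygen left as a carbonyl oxygen on C3. In the product, C5 holds the methyl group and the exchanged group, and C1 holds a hydrogen and the methoxymethyl group.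

No lower barrier is named where the two lie within 1.0 kcal/mol; the barriers are told in electronic energy, all of them at B3LYP-D3(BJ)/def2-SVP; each structure is the one optimised in the gas phase, and the solvent model is laid on it by a single point; the two barriers have one kind of zero: the separated molecules. The isopropyl member's barrier stands at 20.2 kcal/mol and the methoxy member's at 9.7 kcal/mol in the gas phase: the two lie 10.5 kcal/mol apart, and the methoxy member has the lower barrier. For the isopropyl member the barrier in a conductor-like polarizable continuum model of toluene is 20.9 kcal/mol, for the methoxy member it is 10.7 kcal/mol, a gap of 10.2 kcal/mol with the methoxy member as the lower. With the change of medium the isopropyl member's barrier moves by +0.7 kcal/mol and the methoxy member's by +1.0 kcal/mol; taken as the methoxy member's barrier less the isopropyl member's, the gap is -10.5 kcal/mol in the gas phase and -10.2 kcal/mol in the conductor-like model of toluene, a move of 0.3 kcal/mol. With 458 pairs of 356 reactions of this class counted, the same change of medium moves a barrier by 0.5 kcal/mol in the median and a pair's gap by 0.3 kcal/mol, sizes without sign; eight of ten gaps move by 0.7 kcal/mol or less; 335 of the pairs have a gap that is called in the gas phase: in the conductor-like model of toluene the order is kept in 318 of these, turned round in none and too close to call in 17; this pair is one of those counted. Where a further pair of the class comes in, the estimate of the gap in the conductor-like model of toluene is the gap in the gas phase, to within 0.7 kcal/mol in eight cases of ten; a barrier by itself moves by 0.5 kcal/mol in the median, more than a gap (0.3 kcal/mol) but less than twice as far; how true the continuum model is lies outside these numbers. For this pair the gap's move is 0.3 kcal/mol: within the 0.7 kcal/mol of eight in ten; the methoxy member has the lower barrier in the gas phase and in the conductor-like model of toluene alike: the order holds.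

How often such an estimate holds was counted on some computed cases of the class; for further cases it may hold less often.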